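`CS/[CH:3]=[CH:4]/[CH:8]=[CH2:9].O=C[CH:7]=[CH2:6]>>CS[C@H:3]1[CH:4]=[CH:8][CH2:9][C@H:7](C=O)[CH2:6]1`

`CC/[CH:3]=[CH:4]/[CH:8]=[CH2:9].O=C[CH:7]=[CH2:6]>>CC[C@@H:3]1[CH:4]=[CH:8][CH2:9][C@@H:7](C=O)[CH2:6]1`

One class holds both reactions shown: taken from left to right as drawn, either one is a Diels-Alder reaction.

The single change between the two structures is the group on C3: the methylthio member has a methylthio group there, joined through its sulfur, and the ethyl member has an ethyl group. On the left-hand side of each reaction stand two separate molecules. One is an open chain of four carbons, C3, C4, C8 and C9, with double bonds at C4-C3 and C9-C8 and a single bond at C8-C4. The other is propenal, with its double bond at C7-C6 and a formyl group on C7. On the right-hand side of each reaction stands one molecule, built on a ring of six carbons: C3, C4, C8, C9, C7 and C6. In both reactions, C9-C7 forms and C3-C6 forms. C4-C3, C9-C8 and C7-C6 each drop to a single bond, and C8-C4 rises to a double bond. No bond between two atoms is lost outright. The changed group sits directly on C3, one of the atoms that takes a new bond: on the left it stands on the end of the chain, and on the right on the ring carbon joined to C6 and C4, next to the new double bond.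

Neither the level nor the medium changes: each number is a reaction energy at B3LYP-D3(BJ)/def2-SVP in the gas phase; right-hand side less left-hand side, taken between the separate, relaxed molecules of the two sides: that is either member's reaction energy; two reaction energies within 1.0 kcal/mol of each other are too close to call; otherwise the more negative one is named as the lower; the four numbers rest on the structures optimised at B3LYP-D3(BJ)/def2-SVP, on which the harmonic frequencies are computed at the same level; the conditions behind a free energy are an ideal gas at 1 atm for each molecule, and 298.15 K; where two molecules become one, the free motion of two is traded for vibration in one, and the entropy so lost puts the reaction energy in free energy above the electronic one.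

In electronic energy, -43.7 kcal/mol is computed as the reaction energy of the methylthio member, -42.5 kcal/mol as that of the ethyl member, so that the methylthio member lies 1.2 kcal/mol lower.

For the reaction energy in free energy the calculation returns -24.2 kcal/mol for the methylthio member and -23.7 kcal/mol for the ethyl member; neither is named as the lower, since 0.5 kcal/mol is too close to call.

The difference, the ethyl member's reaction energy less the methylthio member's, is itself a reaction energy: that of a formal exchange, the ethyl member's reaction run forwards and the methylthio member's run backwards.

The methylthio member's reaction energy shifts by +19.5 kcal/mol between electronic energy and free energy; the ethyl member's shifts by +18.8 kcal/mol; with its sign, the difference is +1.2 kcal/mol before and +0.5 kcal/mol after the change, 0.7 kcal/mol apart.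

Within the class (3,577 counted pairs from 3,821 reactions), this change of the kind of energy shifts a reaction energy by 18.9 kcal/mol and the difference within a pair by 0.4 kcal/mol, median sizes; in eight pairs out of ten the difference changes by at most 0.8 kcal/mol; of 2,301 pairs with a lower member in electronic energy, that member is still the lower in free energy in 2,071, the other one in none, and the call is too close in 230; this pair is part of that count.

For one more pair from the class, carry the difference in electronic energy over unchanged; eight times out of ten the difference in free energy lies within 0.8 kcal/mol of that; the ranking is kept in 2,071 of 2,301 ranked pairs; for a single reaction energy the median shift is 18.9 kcal/mol, two times the difference's 0.4 kcal/mol or more; the accuracy of the harmonic treatment is not what these counts test.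

This pair: a change of 0.7 kcal/mol in the difference, within the 0.8 kcal/mol that covers eight pairs in ten; the methylthio member lies lower in electronic energy, while in free energy no lower member can be named.

How often such an estimate holds was counted on some computed cases of the class; for further cases it may hold less often.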